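`s1ccc(c1)CSc1cc(C(O)=O)[c:6]c(N(C=O)C[CH:2]=[CH2:9])c1Oc1ccccc1`

The bonds to sort out are C2-C6 and C9-C2, in this step: `s1ccc(c1)CSc1cc(C(O)=O)[c:6]c(N(C=O)C[CH:2]=[CH2:9])c1Oc1ccccc1>>s1cc(CSc2c(c3N(C=O)C[C@@H:2]([c:6]3c(C(=O)O)c2)[CH2:9])Oc2ccccc2)cc1`. One bond has to be made, C2-C6, and no bond has to break. C9-C2 becomes single. The change drawn is an attack of an aryl radical on an allyl group that makes a five-membered ring.

Now the groups, read off the drawing. C6 is the ring carbon with the open valence, and it stands between the carbon bearing the nitrogen and the carbon bearing the carboxylic acid group. The nitrogen carries a formyl group and the allyl group, whose inner alkene carbon is C2 and whose terminal methylene is C9. Further round the benzene ring sit a phenoxy group and a sulfur linked through a methylene to a thiophene ring. In the product, C9 carries the open valence as a methylene attached to C2, and C2 is a ring atom.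

How far apart are C2 and C6 in the transition state? Has C9-C2 stretched there, or does it look like the double bond of the reactant? The allyl double bond is C9-C2 at 1.32 Å at the start of the path. The optimised saddle structure has C2-C6 at 2.33 Å in the transition structure, beside C9-C2 of length 1.34 Å at the saddle point. What do the same two bonds look like with the ring closed? The computed structure has a C2-C6 length of 1.53 Å at the path's end and C9-C2 at 1.49 Å at the product end.

Now the energy question: what does it cost to reach that saddle structure, and where does the step finish? For the energies, the measure is gas-phase electronic energy, from the reactant-side minimum. The source of both geometries and energies is OrbMol v2, a neural network potential. The step has a barrier that comes to 1.6 kcal/mol. Its balance is a reaction energy of -34.6 kcal/mol between the minima at either end. The path was traced from one starting conformer. The potential imitates ωB97M-V with def2-TZVPD.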